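Which groups sit on the reacting atoms of `O=[C:8]=[CH2:6].c1csc([C:4]#[CH:3])c1>>O=[C:8]1[CH2:6][CH:3]=[C:4]1c1cccs1`? On the alkyne, C4 bears a thiophene ring, attached through the ring carbon next to sulfur, and C3 bears one hydrogen. On the ketene, C6 bears two hydrogens and C8 bears a doubly bonded oxygen.

The step drawn here, read from left to right, is a [2+2] cycloaddition of a ketene with an alkyne to a cyclobutenone.

What does each partner bring to the step? The ketene brings the double bond C6-C8, with C6 as its methylene end and C8 as the carbon that also holds oxygen. The alkyne is terminal and brings the triple bond C4-C3.

Which bonds change, and between which atoms? C6-C3 forms, joining the methylene end of the ketene to the alkyne carbon that bears hydrogen. C8-C4 forms, joining the oxygen-bearing carbon to the alkyne carbon that bears the thiophene ring. C6-C8 drops to a single bond. C4-C3 is drawn triple in the alkyne and double in the product.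

What ring results? The product holds a ring of four carbons, and its ketone carbon C8 has C6 and C4 as neighbours.

Barriers are told in electronic energy, at B3LYP-D3(BJ)/def2-SVP; each barrier stands above the separated molecules; no structure was relaxed in a solvent model: each such model acts on the gas-phase geometries as they are.

This step has a barrier of 25.6 kcal/mol in the gas phase and one of 24.6 kcal/mol in a conductor-like polarizable continuum model of acetonitrile; the shift with the change of medium is -1.0 kcal/mol.

With 80 steps of this class counted, the barrier shifts by a median of -1.7 kcal/mol, in eight of ten steps by -3.2 kcal/mol to -0.4 kcal/mol; this step, itself counted, lies within that span.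

Should a further step of the class come up, the class's rule gives that step's barrier in the conductor-like model of acetonitrile as the one in the gas phase less 1.7 kcal/mol, plus or minus 1.5 kcal/mol (so far does the span reach from its median); no error of a continuum model is in that margin, only the spread of the shift; at 1.5 kcal/mol the margin is over half of the median's 1.7 kcal/mol: the rule says which way the barrier shifts rather than how far.

Carried out on this step, the rule gives 25.6 kcal/mol less 1.7 kcal/mol, that is 23.9 kcal/mol, beside 24.6 kcal/mol computed in the conductor-like model of acetonitrile, and that leaves 0.7 kcal/mol, inside the margin; with nothing taken off the gap would be 1.0 kcal/mol.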